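How high is the barrier of the step `CO[C@@H:9]1[C:3](=O)[CH:2]=[C:1]1C(=O)N(C)C>>CO/[CH:9]=[C:1](/C(=O)N(C)C)[CH:2]=[C:3]=O`, and which of the numbers that can be quoted for one saddle point does that word mean?

The reactant is a four-membered ring with one ring carbonyl group. C9 carries the methoxy group and one hydrogen, and it is bonded to the carbonyl carbon C3 and to C1. C1 carries the dimethylamide group and is joined to C2 by the ring double bond. In going to the product, C3-C9 breaks, C3-C2 rises to a double bond, C1-C9 rises to a double bond, and C2-C1 drops to a single bond.

As drawn, from left to right, this step is an electrocyclic ring opening of a cyclobutenone to a vinylketene.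

The forecaster reasoned that the barrier would depend on the twisting at C9 and on the groups on that carbon. The forecaster reasoned that a methoxy donor on the rotating carbon should swing outward. It reasoned that the drawn product demanded inward rotation, so the barrier should lie above that of a plain cyclobutenone opening. The forecaster reasoned that openings of this ring type should be uphill in electronic energy. It reasoned that conjugation in the open form should help and that the inward methoxy geometry should cost something. The forecaster concluded that this step should end uphill.

Unless something else is named, an energy here is an electronic energy at ωB97M-V/def2-TZVP on geometries from B3LYP-D3(BJ)/def2-SVP in the gas phase, and a barrier is counted from the reactant at its lowest located minimum.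

The calculation gives a barrier in electronic energy above the reactant at its lowest located minimum at ωB97M-V/def2-TZVP//B3LYP-D3(BJ)/def2-SVP in the gas phase that comes to 36.4 kcal/mol. The blind forecast of 31.0 kcal/mol for the barrier in electronic energy above the reactant at its lowest located minimum at ωB97M-V/def2-TZVP//B3LYP-D3(BJ)/def2-SVP in the gas phase lies 5.4 kcal/mol under the calculated value.

Zero-point energy enters next, with a barrier in electronic energy with zero-point energy above the reactant at its lowest located minimum at ωB97M-V/def2-TZVP//B3LYP-D3(BJ)/def2-SVP in the gas phase that comes to 34.6 kcal/mol. Enthalpy brings a barrier in enthalpy above the reactant at its lowest located minimum at ωB97M-V/def2-TZVP//B3LYP-D3(BJ)/def2-SVP in the gas phase that comes to 34.6 kcal/mol.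

The free energy of activation is the difference in Gibbs free energy between the saddle point and the reactant, the quantity that enters the rate of a step. For this step the saddle point has a barrier in free energy (harmonic, 1 atm) above the reactant at its lowest located minimum at ωB97M-V/def2-TZVP//B3LYP-D3(BJ)/def2-SVP in the gas phase that comes to 34.7 kcal/mol. Going from electronic energy to free energy (harmonic, 1 atm) at B3LYP-D3(BJ)/def2-SVP in the gas phase lowers the barrier, counted from the reactant at its lowest located minimum, by 1.8 kcal/mol. The alternative treatment of the vibrations yields a barrier in free energy (low modes after Grimme, 1 atm) above the reactant at its lowest located minimum at ωB97M-V/def2-TZVP//B3LYP-D3(BJ)/def2-SVP in the gas phase that comes to 34.6 kcal/mol. With the standard state changed, the harmonic treatment yields a barrier in free energy (harmonic, 1 M) above the reactant at its lowest located minimum at ωB97M-V/def2-TZVP//B3LYP-D3(BJ)/def2-SVP in the gas phase that comes to 34.7 kcal/mol. The alternative treatment at that standard state yields a barrier in free energy (low modes after Grimme, 1 M) above the reactant at its lowest located minimum at ωB97M-V/def2-TZVP//B3LYP-D3(BJ)/def2-SVP in the gas phase that comes to 34.6 kcal/mol.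

The zero of the count is the remaining question. The minimum at the reactant end of the path is a starting point of its own. That count brings a barrier in electronic energy above the minimum at the reactant end of the path at ωB97M-V/def2-TZVP//B3LYP-D3(BJ)/def2-SVP in the gas phase that comes to 36.4 kcal/mol.

The step ends with a reaction energy of -6.1 kcal/mol in electronic energy between the separate, relaxed molecules of the two sides at ωB97M-V/def2-TZVP//B3LYP-D3(BJ)/def2-SVP in the gas phase. The path has a reaction energy of -6.1 kcal/mol in electronic energy between the minima at the two ends of the path at ωB97M-V/def2-TZVP//B3LYP-D3(BJ)/def2-SVP in the gas phase. It also has a reaction energy of -8.6 kcal/mol in electronic energy between the minima at the two ends of the path at B3LYP-D3(BJ)/def2-SVP in the gas phase. The blind forecast of 4.0 kcal/mol for the reaction energy in electronic energy between the separate, relaxed molecules of the two sides at ωB97M-V/def2-TZVP//B3LYP-D3(BJ)/def2-SVP in the gas phase lies 10.1 kcal/mol over the calculated value.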